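Let us put on the board what the forecaster could see: the two structures and the bonds that change, with no number from any calculation and no geometry of the saddle point. Here is the step: `CO[B:6](OC)[CH2:5][C:8](c1ccc(C#N)cc1)=[O:4]>>CO[B:6](OC)[O:4][C:8](c1ccc(C#N)cc1)=[CH2:5]`. As drawn, from left to right, this step is a 1,3-shift of boron from carbon to oxygen in an alpha-boryl ketone.

Before any number, we read the structures slowly. On the left, B6 carries two methoxy groups and sits on the methylene carbon C5. C5 is joined to the carbonyl carbon C8, and C8 bears O4 and an aryl ring with a cyano group in the para position. On the right, B6 sits on O4 and C5 is a terminal methylene end, doubly bonded to C8. B6 has three neighbours on both sides, and only one of them is exchanged. The aryl ring and both methoxy groups look the same in both drawings. So B6-O4 forms, B6-C5 breaks, C5-C8 rises to a double bond and C8-O4 drops to a single bond.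

The forecaster pictured one concerted migration in a cycle of B6, C5, C8 and O4. The empty orbital on boron would accept a lone pair of O4 while B6-C5 would loosen. It reasoned that the two methoxy groups should blunt the Lewis acidity of B6 and raise the barrier. It argued that the aryl ring with its cyano group should ease the transition state and bring the barrier down again. The product was expected to gain from a strong boron-oxygen bond, so the step should run clearly downhill. The forecaster concluded that such a step should have an early transition state; B6-C5 should be stretched there and B6-O4 should still be long.

Now we turn to the calculation, and we need a convention before any energy: what follows is electronic energy at ωB97M-V/def2-TZVP on geometries from B3LYP-D3(BJ)/def2-SVP in the gas phase wherever nothing else is named, with each barrier counted from the minimum at the reactant end of the path. Along this step, the path has a single stage. For the overall change we find a reaction energy of -10.5 kcal/mol in electronic energy between the minima at the two ends of the path at ωB97M-V/def2-TZVP//B3LYP-D3(BJ)/def2-SVP in the gas phase. How high is the climb in between? The barrier in electronic energy above the minimum at the reactant end of the path in the gas phase, always with the saddle point and the minima on both sides as optimised at B3LYP-D3(BJ)/def2-SVP, comes to 29.7 kcal/mol at B3LYP-D3(BJ)/def2-SVP, 29.3 kcal/mol at B3LYP/6-31G(d), 26.8 kcal/mol at M06-2X/def2-TZVP, 31.5 kcal/mol at ωB97X-D/6-311+G(d,p) and 27.5 kcal/mol at ωB97M-V/def2-TZVP. The blind forecast of 17.0 kcal/mol for the barrier in electronic energy above the minimum at the reactant end of the path at ωB97M-V/def2-TZVP//B3LYP-D3(BJ)/def2-SVP in the gas phase was 10.5 kcal/mol too low.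

Next come the continuum treatments. Going from the gas phase to the SMD (solvation model based on density) continuum model of acetonitrile at B3LYP-D3(BJ)/def2-SVP, in electronic energy, lowers the barrier, counted from the minimum at the reactant end of the path, by 1.5 kcal/mol. Then, going from the gas phase to the SMD (solvation model based on density) continuum model of toluene at B3LYP-D3(BJ)/def2-SVP, in electronic energy, moves the barrier, counted from the minimum at the reactant end of the path, by 0.5 kcal/mol, which counts as about the same.

Now the geometry. We begin with B6-C5 measuring 1.60 Å at the reactant end of the path. Then comes B6-C5 measuring 1.89 Å at the transition state. The forecast of 1.88 Å for B6-C5 was 0.01 Å too short, which counts as a hit. Turning to oxygen, we find B6-O4 measuring 1.60 Å. The forecast of 1.95 Å for B6-O4 was 0.35 Å too long. We add B6-O4 measuring 1.38 Å at the product end of the path.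

Next we take up bond orders and charges: charges are IAO charges and bond orders are Wiberg bond orders in the IAO basis, at B3LYP-D3(BJ)/def2-SVP. For the two bonds to boron we find a bond order of 0.63 for B6-O4 at the transition state and a bond order of 0.50 for B6-C5. The carbon-carbon and carbon-oxygen bonds of the skeleton show a bond order of 1.31 for C5-C8 and a bond order of 1.30 for C8-O4. We set two points side by side for boron: 0.49 e on B6 at the reactant end of the path against 0.56 e on B6 at the transition state. The methylene carbon has -0.46 e on C5 at the reactant end of the path against -0.44 e on C5 at the transition state. The oxygen has -0.42 e on O4 at the reactant end of the path against -0.40 e on O4 at the transition state.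

How far along the path does the saddle point stand? B6-O4 has covered 60% of the way to its product bond order, and B6-C5 has covered 46% of the way to its product bond order. The two forming and breaking bonds have made 53% of their change in bond order on average. The blind forecast that the transition state would be early does not hold: this is a central transition state.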